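A: Begin with what stays the same on both sides of the step: every bond, the propoxy chain, the benzene ring, the pyrimidinone ring with its two ethyl groups, and the oxalyl unit ending in a primary amide.

B: Here is the whole molecule: `C(COc1c(c[c:1]([cH:3]c1)[NH:5][C:6](=[O:4])[C:8](=[O:7])N)-c1nc(CC)c(CC)c([nH]1)=O)C`. The moving part is C6-N5, which joins the nitrogen on the benzene ring to the first carbonyl of the oxalyl unit.

A: What kind of motion is it?

B: What happens here is a rotation around the bond from carbon to nitrogen in an N-aryl amide. The carbonyl on the axis is C6-O4, its neighbour is C8-O7, and H5 sits on N5.

A: Where do the two groups on N5 stand?

B: In the starting form C1 stands on the side of O4, and in the final form H5 does.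

A: Who supplied the numbers?

B: The geometries and energies rest on a neural network potential, OrbMol v2. A forecast came first, though.

A: How did the forecaster reason?

B: The forecaster saw the drawing, the type of step and a note on the start, and no number. It judged the starting form strongly favoured, with H5 reaching O7 across the two carbonyls held anti to each other, the terminal amide hydrogen reaching O4 in the same way, and the aryl ring lying coplanar with a ring hydrogen near O4. For the final form it reckoned that H5 beside O4 lost the contact to O7, forced the ring out of plane at some cost in conjugation, and created an unfavourable dipole arrangement. It therefore added the price of the lost contact to what a plain anilide pays for this change. For the top of the barrier it thought that the donation of the nitrogen lone pair into the carbonyl had to break. The electron-poor oxalyl carbonyl strengthened that donation while the aryl ring competed for the lone pair, and it let these roughly cancel, with the lost contact adding a little. It also saw the axis losing its double-bond character and stretching at the top of the barrier.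

A: What did the calculation find for the climb?

B: Gas-phase electronic energy is meant, measured from the starting form, unless said otherwise. The path crosses a barrier of 26.1 kcal/mol in electronic energy. The path was traced from one starting conformer. Thermal terms give a free energy barrier of 24.7 kcal/mol at 298 K and one atmosphere (low modes treated after Grimme). For the barrier in electronic energy the forecast came to 18.0 kcal/mol, 8.1 kcal/mol too low.

A: And the far side of the step?

B: The step ends 8.7 kcal/mol above its start in electronic energy. The free energy of the step at 298 K comes to 8.2 kcal/mol. On end minus start in electronic energy the forecaster gave 6.0 kcal/mol, which is 2.7 kcal/mol too low. The final form faces a barrier of 17.4 kcal/mol in electronic energy for the way back.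

A: How does the axis itself behave?

B: C6-N5 passes from 1.34 Å through 1.43 Å at the top of the barrier to 1.35 Å. For the axis at the transition state the guess, 1.43 Å, equals what was computed. The angle sum at N5 moves from 360° through about 340° at the top of the barrier to 359°. C6-O4 is 1.22 Å in the starting form, 1.20 Å at the top of the barrier and 1.22 Å in the final form. In the starting form C6-C8 is 1.54 Å, at the top of the barrier 1.55 Å, in the final form 1.55 Å.

A: What becomes of the contact between H5 and O7?

B: H5···O7 stands at 3.4 Å at the top of the barrier, against 2.1 Å in the starting form and 3.9 Å in the final form.

A: And the aryl ring?

B: A turn about C1-N5 comes with the motion. The tilt about C1-N5, counted from flat, is about 0° in the starting form, about 40° at the top of the barrier and about 50° in the final form.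

A: How do the torsions read?

B: The torsion O4-C6-N5-H5 reads 68° at the top of the barrier, against about 180° in the starting form and about 0° in the final form. The dihedral angle O4-C6-N5-C1 goes from about 0° in the starting form to -63° at the top of the barrier and to about -165° in the final form. At the top of the barrier C1 and H5 straddle the carbonyl plane and lean toward O4.

A: Was anything left out?

B: Just one of the two paths over the top was followed.

A: What did that model learn from?

B: OrbMol v2 imitates ωB97M-V in def2-TZVPD.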